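At the reactant end of the path stands a single open chain, and the step under discussion takes it to two fused rings: `O=[N+]([O-])/[C:6](=[CH:7]\CCC[CH:3]=[CH2:9])[CH:4]=[CH2:2]>>O=[N+]([O-])[C:6]1=[CH:4][CH2:2][CH2:9][C@@H:3]2CCC[C@@H:7]21`. As drawn, from left to right, this step is an intramolecular Diels-Alder reaction.

In the reactant, C6 carries the nitro group. C6 is doubly bonded to C7 and singly bonded to C4, and C4 is doubly bonded to the terminal carbon C2. Three methylene groups link C7 to C3, and C3 is doubly bonded to the terminal carbon C9. As drawn, two bonds form, C7-C3 and C2-C9. In the same step, C6-C4 rises to a double bond, C7-C6 drops to a single bond, C4-C2 drops to a single bond and C3-C9 drops to a single bond. The drawn product holds a five-membered ring fused to a six-membered ring, and the nitro group stands on the double bond of the six-membered ring.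

A drawing shows the two ends of a step and nothing of the path between them. It leaves open how high the path climbs and in what order the two new bonds form. Along the path, unless something else is named, barriers are counted from the minimum at the reactant end of the path and given in electronic energy, in the gas phase, at B3LYP-D3(BJ)/def2-SVP. Charges are IAO charges and bond orders are Wiberg bond orders in the IAO basis.

The atoms to watch are C7 and C3, and C2 and C9. 3% into the stretch of the path in which the bonds change, the electronic energy at B3LYP-D3(BJ)/def2-SVP in the gas phase stands at 8.7 kcal/mol above the minimum at the reactant end of the path; C7-C3 is 2.65 Å long (bond order 0.06), C2-C9 is 2.75 Å long (0.06).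

Where on this stretch does the transition state lie? The transition state is reached at 47% of the stretch of the path in which the bonds change.

How high does that point stand? The calculation gives an 18.0 kcal/mol barrier at B3LYP-D3(BJ)/def2-SVP in the gas phase, in electronic energy, above the minimum at the reactant end of the path. Beside it stands a 22.7 kcal/mol barrier at ωB97M-V/def2-TZVP//B3LYP-D3(BJ)/def2-SVP in the gas phase, in electronic energy, above the minimum at the reactant end of the path.

The two rings meet at C7-C3, and at the transition state the ring fusion is cis.

How far have C7-C3 and C2-C9 come at that point? The two forming bonds have made 35% of their change in bond order at the transition state, on average: by that measure (under 40% early, over 60% late) it is early; where it lies on the way, in per cent of the stretch, is another measure.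

And has either of C7-C3 and C2-C9 come further there? C2-C9 and C7-C3 are about equally far along at the transition state.

Do the two bonds change one after the other, or together? Along the path C2-C9 and C7-C3 change together. The path has a single stage.

At what point does each bond reach the middle of its change? C7-C3 reaches half of its change at 57% of the stretch of the path in which the bonds change, and C2-C9 reaches half of its change at 56% of that stretch.

Return then to C7-C3 and C2-C9, beyond the transition state. 76% into the stretch of the path in which the bonds change, the electronic energy at B3LYP-D3(BJ)/def2-SVP in the gas phase stands at 3.1 kcal/mol above the minimum at the reactant end of the path; C7-C3 is 1.94 Å long (bond order 0.74), C2-C9 is 1.94 Å long (0.79).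

The path goes on beyond the point at 76% of that stretch: the energy there is still 35.9 kcal/mol above the minimum at the product end of the path.

The step has a reaction energy of -32.8 kcal/mol at B3LYP-D3(BJ)/def2-SVP in the gas phase, in electronic energy, between the minima at the two ends of the path.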